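Which bonds have to be made and broken in `c1cc([C:5](COC/[CH:7]=[CH:8]/[CH:6]=[CH2:9])=[CH2:2])co1>>c1cc([C@@:5]23COC[C@H:7]2[CH:8]=[CH:6][CH2:9][CH2:2]3)co1`, and how high is the barrier of this step?

Begin with the new bonds: C9-C2 forms and C7-C5 forms. Four more bonds change in the same step. C2-C5 drops to a single bond, C8-C7 drops to a single bond, C9-C6 drops to a single bond, and C6-C8 rises to a double bond.

Now read the left-hand structure along its chain to see where those atoms sit. C9 is a terminal methylene carbon, double-bonded to C6. C6 is joined by a single bond to C8, and C8 is double-bonded to C7, so these four carbons make up a conjugated diene. C7 is attached to a methylene carbon, that carbon to the ether oxygen, and the oxygen to a second methylene carbon, which leads to C5. C5 carries the furan ring, bound through a ring carbon that is not next to the ring oxygen, and it is double-bonded to the terminal carbon C2. Diene and alkene therefore belong to one molecule, linked by a chain of three atoms.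

The right-hand structure shows what the new connections make. Walking from C5 to C2, C9, C6, C8, C7 and back to C5 traces a six-membered carbon ring, whose one double bond lies between C6 and C8. Walking from C5 through a methylene carbon, the oxygen, the other methylene carbon and C7 back to C5 traces a five-membered ring that holds the oxygen. The two rings share C7-C5. C5 now has four carbon neighbours: C2, C7, a methylene carbon and the furan ring. C7 keeps its hydrogen. The furan ring is drawn identically on both sides.

No structure was relaxed in a solvent: each number there rests on single points at the gas-phase geometries and is set against the gas phase; energies are electronic, at B3LYP-D3(BJ)/def2-SVP, the barrier counted from the minimum at the reactant end of the path; 0.5 kcal/mol or less counts as about the same. The calculation gives this ring closure a barrier of 18.3 kcal/mol in the gas phase. In acetonitrile the conductor-like model lowers the barrier by 0.1 kcal/mol and SMD lowers it by 0.4 kcal/mol: both count as about the same as in the gas phase. In toluene the conductor-like model leaves the barrier unchanged to the tenth of a kcal/mol and SMD lowers it by 0.3 kcal/mol: both count as about the same as in the gas phase. Between the two solvents in the conductor-like model the barrier differs by 0.1 kcal/mol, which counts as about the same. Charges are IAO charges. The labelled atoms are the alkene carbons C5, which bears the furan ring, and C2, along with the diene carbons C7, C8, C6 and C9: C9-C2 and C7-C5 form, C6-C8 rises to a double bond, and C9-C6, C8-C7 and C2-C5 each drop to a single bond. Signs aside, the labelled atoms bear about as much charge at the transition state as at the reactant end of the path. Take 100 steps computed alike whose labelled atoms bear about as much charge, signs aside, at the transition state: acetonitrile in the conductor-like model lowers the barrier in 46 of them, leaves it about the same in 36 and raises it in 18; this step is among the 36 with about the same barrier; in SMD acetonitrile leaves this step's barrier about the same.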